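The dipole `C[N+:9](=[CH2:1])[N-:3]C(=O)c1ccccc1` has a benzoyl group on N3, a methyl group on N9 and two hydrogens on C1, with a formal positive charge on N9 and a formal negative charge on N3. The alkyne `FC(F)[C:6]#[CH:2]` bears a difluoromethyl group on C6 and a hydrogen on C2. C1 and N3 are the two ends of the dipole, and C2 and C6 are the two ends of the triple bond. Each end of the dipole must find one alkyne carbon, and two pairings exist.

The substituted carbon at nitrogen path joins C1 to C2 and N3 to C6, as drawn in `C[N+:9](=[CH2:1])[N-:3]C(=O)c1ccccc1.FC(F)[C:6]#[CH:2]>>C[N:9]1[CH2:1][CH:2]=[C:6](C(F)F)[N:3]1C(=O)c1ccccc1`, and ends in `C[N:9]1[CH2:1][CH:2]=[C:6](C(F)F)[N:3]1C(=O)c1ccccc1`. The substituted carbon at carbon path joins C1 to C6 and N3 to C2, as drawn in `C[N+:9](=[CH2:1])[N-:3]C(=O)c1ccccc1.FC(F)[C:6]#[CH:2]>>C[N:9]1[CH2:1][C:6](C(F)F)=[CH:2][N:3]1C(=O)c1ccccc1`, and ends in `C[N:9]1[CH2:1][C:6](C(F)F)=[CH:2][N:3]1C(=O)c1ccccc1`. On both paths C1-N9 drops to a single bond and C2-C6 drops to a double bond. Either product is a five-membered ring in which the two nitrogens are neighbours, one with the benzoyl group and one with the methyl group. The products differ in the position of the difluoromethyl group: its carbon is bonded to the benzoyl-bearing nitrogen in one and to the methylene carbon in the other.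

From the structures alone a forecaster would reason as follows. The forecaster reasoned that N3 would remain the nucleophilic end of the dipole and that C1 would be its electrophilic end. It thought that the difluoromethyl group would polarise the alkyne only mildly. It reasoned that C2 would carry the larger coefficient in the frontier orbitals of the alkyne. The dominant interaction should then pair N3 with C2, which would put C6 on C1. The forecaster argued that a difluoromethyl group on the carbon bonding to N3 would stand right beside the benzoyl group. The forecaster expected that the substituted carbon at carbon path would have the lower barrier. The forecaster judged that both effects would be modest, and it guessed a figure for the gap.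

Unless something else is named, an energy here is an electronic energy at ωB97M-V/def2-TZVP on geometries from B3LYP-D3(BJ)/def2-SVP in the gas phase and a barrier is counted from the separated molecules. On the order of the two barriers: the blind forecast that the substituted carbon at carbon path would have the lower barrier holds: the barrier in electronic energy above the separated molecules at ωB97M-V/def2-TZVP//B3LYP-D3(BJ)/def2-SVP in the gas phase on the substituted carbon at carbon path, 6.1 kcal/mol, is lower than that on the substituted carbon at nitrogen path, 9.9 kcal/mol. As for the size of the separation, the blind forecast of 1.5 kcal/mol for the gap by which the substituted carbon at carbon path would lie below the other, both barriers taken in electronic energy above the separated molecules at ωB97M-V/def2-TZVP//B3LYP-D3(BJ)/def2-SVP in the gas phase, came out 2.3 kcal/mol too small.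

The saddle points themselves come next. By bond order is meant the Wiberg bond order in the IAO basis, at B3LYP-D3(BJ)/def2-SVP. In the optimised structures, C1-C2 stands at 32% of its change in bond order at the transition state of the substituted carbon at nitrogen path, and N3-C6 stands at 20% of its change in bond order. Turning to the other orientation, C1-C6 stands at 29% of its change in bond order at the transition state of the substituted carbon at carbon path, and N3-C2 stands at 21% of its change in bond order. The transition state is early in both paths.

Now the two paths can be set against each other. The substituted carbon at carbon path is favoured over the substituted carbon at nitrogen path, of the paths computed, and the barrier in electronic energy above the separated molecules at ωB97M-V/def2-TZVP//B3LYP-D3(BJ)/def2-SVP in the gas phase of the substituted carbon at carbon path lies 3.8 kcal/mol below that of the substituted carbon at nitrogen path.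

Two measures place the saddle points side by side. For overall progress, the mean share of their change in bond order that the two forming bonds have made at the transition state of the substituted carbon at nitrogen path, 26%, and that at the transition state of the substituted carbon at carbon path, 25%, are about the same. Beside that stands a second measure: the synchronicity at the transition state of the substituted carbon at carbon path, 0.83, is larger than that at the transition state of the substituted carbon at nitrogen path, 0.77.

The two products can be compared as well: the reaction energy in electronic energy between the separate, relaxed molecules of the two sides at ωB97M-V/def2-TZVP//B3LYP-D3(BJ)/def2-SVP in the gas phase on the substituted carbon at nitrogen path, -63.7 kcal/mol, is higher than that on the substituted carbon at carbon path, -65.4 kcal/mol. For a second view of the two barriers, the barrier in electronic energy above the separated molecules at B3LYP-D3(BJ)/def2-SVP in the gas phase on the substituted carbon at nitrogen path, 4.1 kcal/mol, is higher than that on the substituted carbon at carbon path, 2.2 kcal/mol.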